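`C[CH:7](C)[C@H:2](N)[CH2:3][O:8]O`

The ring in which the bonds change holds four atoms at the saddle point, C2, C7, C3 and O8, and they are the labelled atoms of this reaction: `C[CH:7](C)[C@H:2](N)[CH2:3][O:8]O>>C[CH:7](C)[CH2:3][C@H:2](N)[O:8]O`. The class of this step gathers steps that start from one molecule, drawn from two public data sets and recomputed at one level, in each of which, as here, a carbon-carbon bond forms, a carbon-oxygen bond forms, a carbon-carbon bond breaks and a carbon-oxygen bond breaks. In the steps of one class the same bonds change and the same ones share an atom; the members have at most 10 non-hydrogen atoms.

What is the reactant? It is an open-chain hydroperoxide that also carries an amino group and an isopropyl group.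

What sits at each reacting atom? C3 is a methylene carbon: it bears two hydrogens and is joined to C2 and O8. O8 is the inner oxygen of the hydroperoxy group, and the outer oxygen bears a hydrogen. C2 is a stereocentre that bears the amino group and one hydrogen, and it is joined to C3 and C7. C7 is the central carbon of the isopropyl group: it bears two methyl groups and one hydrogen.

Which bonds change? In the carbon skeleton, C2-C7 breaks and C7-C3 forms. At the hydroperoxy group, C3-O8 breaks and C2-O8 forms. Each of the four atoms stands in two of these changing bonds.

What is new in the product? C3 now bears the isopropyl group, and C2 now bears both the amino group and the hydroperoxy group.

One level throughout, B3LYP-D3(BJ)/def2-SVP, geometries and harmonic frequencies included; 298.15 K, an ideal gas at 1 atm; in this class one molecule passes through the saddle point; each barrier is taken from the minimum at the reactant end of the path. To reach a free energy of activation the electronic barrier is corrected for zero-point energy, for thermal enthalpy and, through minus the temperature times its change, for entropy. This step's barrier is 85.0 kcal/mol in electronic energy and 79.8 kcal/mol in free energy: a correction of -5.2 kcal/mol. By itself the entropy term is -1.8 kcal/mol: on one molecule's way to the saddle point, translation and nearly all rotation stay as they were. Four in five of 92 counted steps of the class show a correction from -6.5 kcal/mol to -2.4 kcal/mol, median -4.9 kcal/mol; this step's correction lies inside that range. Taking 4.9 kcal/mol off the electronic barrier of each of these steps gave the one in free energy to within 2.5 kcal/mol in at least four cases in five: the margin to keep. The rule's answer for this step is 80.1 kcal/mol, the calculated barrier 79.8 kcal/mol; they part by 0.3 kcal/mol: inside the margin.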